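`COC(=O)c1ccc([CH2:2][CH2:9][O:5][CH:8]=[O:4])cc1>>COC(=O)c1ccc([CH:2]=[CH2:9])cc1.[O:5]=[CH:8][OH:4]`

`FC(F)(F)C(F)(F)[CH2:2][CH2:9][O:5][CH:8]=[O:4]>>[OH:4][CH:8]=[O:5].FC(F)(F)C(F)(F)[CH:2]=[CH2:9]`

As drawn, from left to right, either reaction is an ester pyrolysis (syn elimination of an acid from a carboxylic or carbonic ester).

The reacting framework is identical in the 4-(methoxycarbonyl)phenyl member and the pentafluoroethyl member. Each reactant is a formate ester in which O5 links the formyl carbon C8 to the methylene carbon C9, O4 is the carbonyl oxygen on C8, and C9 is bonded to C2, which carries H2. The bond changes are shared as well. H2 passes from C2 to O4, so the H2-C2 bond breaks and the H2-O4 bond forms, and the C9-O5 bond breaks in the same step. C2-C9 rises to a double bond, O5-C8 rises to a double bond, and C8-O4 drops to a single bond. In the transition state of each member the reacting atoms H2, C2, C9, O5, C8 and O4 form a ring of six atoms.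

The one group that differs is bonded directly to C2, an atom in a bond that breaks; none of its own atoms is among the reacting atoms. In the 4-(methoxycarbonyl)phenyl member it is a benzene ring with a methoxycarbonyl group para to C2. In the pentafluoroethyl member it is a two-carbon chain bearing five fluorine atoms.

Each reaction gives formic acid, built from H2, O4, C8 and O5, and an alkene whose double bond joins C2 and C9. That alkene is a styrene carrying the methoxycarbonyl group in the 4-(methoxycarbonyl)phenyl member and a terminal alkene carrying the pentafluoroethyl group in the pentafluoroethyl member.

One set of geometries, from B3LYP-D3(BJ)/def2-SVP, serves both levels; for either member a barrier is the height above the reactant at its lowest located minimum; at 1.0 kcal/mol or less a gap counts as too close to call; the numbers compared are electronic energies in the gas phase.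

At B3LYP-D3(BJ)/def2-SVP the barrier is 45.1 kcal/mol for the 4-(methoxycarbonyl)phenyl member and 45.8 kcal/mol for the pentafluoroethyl member, a gap of 0.7 kcal/mol: too close to call.

The 4-(methoxycarbonyl)phenyl member comes to a barrier of 45.0 kcal/mol at B3LYP-D3(BJ)/def2-TZVP, the pentafluoroethyl member to one of 46.2 kcal/mol; between the two lies a gap of 1.2 kcal/mol, the 4-(methoxycarbonyl)phenyl member being the lower.

The barriers move by -0.1 kcal/mol for the 4-(methoxycarbonyl)phenyl member and by +0.4 kcal/mol for the pentafluoroethyl member between B3LYP-D3(BJ)/def2-SVP and B3LYP-D3(BJ)/def2-TZVP; the pentafluoroethyl member's barrier less the 4-(methoxycarbonyl)phenyl member's makes a gap of +0.7 kcal/mol before the change and of +1.2 kcal/mol after, a move of 0.5 kcal/mol.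

Over 195 counted pairs, made of 212 reactions of this class, the same change of level moves a barrier by 1.0 kcal/mol in the median and a pair's gap by 0.5 kcal/mol, sizes without sign; eight of ten gaps move by 1.2 kcal/mol or less; the order that is called at B3LYP-D3(BJ)/def2-SVP, in 139 pairs, stands at B3LYP-D3(BJ)/def2-TZVP in 126, is turned round in none and is too close to call in 13; the class's count takes in this pair too.

As for a further pair of this class, the gap at B3LYP-D3(BJ)/def2-SVP stands for the gap at B3LYP-D3(BJ)/def2-TZVP, give or take 1.2 kcal/mol in eight cases of ten; the barriers themselves move at least twice as far: 1.0 kcal/mol in the median against 0.5 kcal/mol; these numbers are on the change of level alone, not on how true either level is.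

Worked on this pair: a move of 0.5 kcal/mol, within the allowance of 1.2 kcal/mol; and an order that cannot be called at B3LYP-D3(BJ)/def2-SVP is called at B3LYP-D3(BJ)/def2-TZVP: the lower barrier is the 4-(methoxycarbonyl)phenyl member's.

How often such an estimate holds was counted on some computed cases of the class; for further cases it may hold less often.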